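`Cl/[CH:8]=[CH:5]/[CH:6]=[CH2:4].FC(F)[CH:9]=[O:3]>>FC(F)[C@@H:9]1[C@@H:8](Cl)[CH:5]=[CH:6][CH2:4][O:3]1`

`Cl/[CH:8]=[CH:5]/[CH:6]=[CH2:4].CC(=O)OC[CH:9]=[O:3]>>CC(=O)OC[C@H:9]1[C@H:8](Cl)[CH:5]=[CH:6][CH2:4][O:3]1`

The pair shown is made of two reactions of a single class: each time, from left to right as drawn, a hetero-Diels-Alder reaction of a diene with a heterodienophile.

The difluoromethyl member and the acetoxymethyl member start from one and the same diene, with chlorine on C8 and a methylene end at C4. Beside it on the left-hand side stands, in each member, an aldehyde, with C9 as its carbonyl carbon and O3 as its oxygen. The right-hand side of each member holds a single molecule, a six-membered ring of O3, C4, C6, C5, C8 and C9. That ring has two bonds that the left-hand side lacks: C8-C9 forms and C4-O3 forms. The double bonds of the left-hand side are gone: C8-C5, C6-C4 and C9-O3 each drop to a single bond, while C5-C6 rises to a double bond. The one changed group is the substituent on C9: the difluoromethyl group in the difluoromethyl member, the acetoxymethyl group in the acetoxymethyl member. It sits directly on an atom whose bonds change, the carbonyl carbon on the left-hand side and, on the right-hand side, the ring carbon between O3 and C8. In the acetoxymethyl group, a methylene carbon is the atom bonded to C9; the ester oxygen and the acetyl unit stand further off.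

Lower means more negative or less positive, and a lower member is named only where the two differ by more than 1.0 kcal/mol; both reaction energies are defined alike: the difference between the separate, relaxed molecules of the two sides, with the left-hand side subtracted; what is compared throughout is the electronic reaction energy in the gas phase; the structures of reactants and products were optimised once, at B3LYP-D3(BJ)/def2-SVP, and both levels use them.

Taken at B3LYP-D3(BJ)/def2-SVP, the reaction energy is -31.9 kcal/mol in the difluoromethyl member's case and -28.9 kcal/mol in the acetoxymethyl member's: the difluoromethyl member is lower in reaction energy by 3.0 kcal/mol.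

For the reaction energy at ωB97M-V/def2-TZVP the calculation returns -31.8 kcal/mol for the difluoromethyl member and -28.5 kcal/mol for the acetoxymethyl member: the difluoromethyl member is lower in reaction energy by 3.3 kcal/mol.

The difference, the acetoxymethyl member's reaction energy less the difluoromethyl member's, is what a formal exchange would cost or give: the acetoxymethyl member's reaction forwards together with the difluoromethyl member's backwards.

The step from B3LYP-D3(BJ)/def2-SVP to ωB97M-V/def2-TZVP changes the reaction energy of the difluoromethyl member by +0.1 kcal/mol and that of the acetoxymethyl member by +0.4 kcal/mol; that takes the difference from +3.0 kcal/mol to +3.3 kcal/mol: a change of 0.3 kcal/mol.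

The count for this class covers 1,499 pairs built from 1,358 reactions: one reaction energy shifts by 1.3 kcal/mol and a pair's difference by 0.5 kcal/mol (median sizes); in eight pairs out of ten the difference changes by 1.3 kcal/mol at most; 1,075 pairs can be ranked at B3LYP-D3(BJ)/def2-SVP, and at ωB97M-V/def2-TZVP the ranking is unchanged in 960, reversed in 2 and lost, as too close, in 113; the pairs counted for the class include this pair.

Looking ahead to the next pair of this class, carry the difference at B3LYP-D3(BJ)/def2-SVP over unchanged; eight times out of ten the difference at ωB97M-V/def2-TZVP lies within 1.3 kcal/mol of that; of the 1,075 ranked pairs the ranking survives in 960; one reaction energy alone shifts by 1.3 kcal/mol in the median, at least double the 0.5 kcal/mol of a difference; the accuracy of either level is not what these counts test.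

This pair: a change of 0.3 kcal/mol in the difference, within the 1.3 kcal/mol that covers eight pairs in ten; at B3LYP-D3(BJ)/def2-SVP as at ωB97M-V/def2-TZVP, the lower reaction energy belongs to the difluoromethyl member.

How often such an estimate holds was counted on some computed cases of the class; for further cases it may hold less often.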